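Start with what the drawing shows and nothing beyond it. The reactant `O=[S:6]1(=O)[CH2:9][CH:4]=[C:8](c2c(F)c(F)c(F)c(F)c2F)[CH2:1]1` is a five-membered ring with a sulfur atom that carries two oxo groups. That sulfur is S6, and its two ring neighbours are the methylene carbons C1 and C9. C1 is joined to C8, which bears the pentafluorophenyl group and is double-bonded to C4. C9 is joined to C4, which bears a hydrogen and no other group. So the aryl group stands next to one carbon attached to sulfur, and the other such carbon has no substituent beside it.

Which bonds have to change? C9-S6 and C1-S6 break, and the sulfur leaves as `O=S=O`. C9-C4 rises to a double bond, C8-C1 rises to a double bond, and C4-C8 drops to a single bond, which gives the diene `C=CC(=C)c1c(F)c(F)c(F)c(F)c1F`.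

What should one expect from the structures alone? The forecaster reasoned that the step would pass through a single transition state in one stage, with no intermediate. It reasoned that the aryl group on C8 would stabilize the double bond developing between C8 and C1. It expected C1-S6 to lengthen ahead of C9-S6, since C9-S6 would get no comparable help from C4. The forecaster judged the step to be uphill, and it expected a late transition state with both bonds already stretched. The forecaster argued that parent rings of this type would need strong heating to release sulfur dioxide, and that the aryl group should take a little off that barrier.

Each of these claims needs a number, and each number needs a convention. Unless something else is named, an energy here is an electronic energy at B3LYP-D3(BJ)/def2-SVP in the gas phase, and a barrier is counted from the minimum at the reactant end of the path. For the bonds, by bond order is meant the Wiberg bond order in the IAO basis, by charge the IAO charge.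

What has to be looked at on the climb is the pair of contacts to sulfur, and the calculation supplies a point to check them: at 24% of the stretch of the path in which the bonds change the electronic energy at B3LYP-D3(BJ)/def2-SVP in the gas phase is 13.9 kcal/mol above the minimum at the reactant end of the path, with C9-S6 at 2.15 Å (bond order 0.53), C1-S6 at 1.96 Å (0.64).

How high is the pass itself? The computed path has a barrier of 19.9 kcal/mol in electronic energy above the minimum at the reactant end of the path at B3LYP-D3(BJ)/def2-SVP in the gas phase. Beside it stands a barrier of 34.0 kcal/mol in electronic energy above the minimum at the reactant end of the path at ωB97M-V/def2-TZVP//B3LYP-D3(BJ)/def2-SVP in the gas phase. The blind forecast of 31.0 kcal/mol for the barrier in electronic energy above the minimum at the reactant end of the path at B3LYP-D3(BJ)/def2-SVP in the gas phase was 11.1 kcal/mol too high.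

Where does the saddle stand on the way across? The transition state lies at 48% of the stretch of the path in which the bonds change. As for its character, the blind forecast that the transition state would be late does not hold: judged by how far the bond changes have come, the transition state is central.

Do the two contacts to sulfur go together, or one after the other? Three statements can be made, and each needs reading on its own terms. C9-S6 is half changed at 39% of the stretch of the path in which the bonds change. C1-S6 is half changed at 51% of that stretch. C9-S6 is further along than C1-S6 at the transition state. The blind forecast that C1-S6 would change before C9-S6 along the path has the numbers leaning against it: they put C9-S6 ahead, though not by enough on every measure for a firm call.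

What remains of the two contacts beyond the saddle? The calculation closes the stretch with this geometry: at 99% of the stretch of the path in which the bonds change the electronic energy at B3LYP-D3(BJ)/def2-SVP in the gas phase is 8.1 kcal/mol above the minimum at the reactant end of the path, with C9-S6 at 2.97 Å (bond order 0.03), C1-S6 at 2.79 Å (0.07).

How many stages does the whole passage from ring to diene take? The blind forecast that the path would run in one stage holds: the path runs in one stage.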